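The first reactant, `Fc1ccc([C:2]#[N+:1][O-:3])cc1`, carries a linear chain of three reacting atoms: C2, N1 and O3. C2 is bonded to a benzene ring that has a fluorine atom opposite the point of attachment. N1 bears a formal positive charge and O3 a formal negative one. The second reactant, `C[C:6](Cl)=[CH2:8]`, is an alkene. Its carbon C6 holds a methyl group and a chlorine atom, while C8 is an unsubstituted methylene end.

The product is `C[C@@:6]1(Cl)[C:2](c2ccc(F)cc2)=[N:1][O:3][CH2:8]1`. Reading it against the reactants shows what has to happen. C2-C6 forms and O3-C8 forms, and so a ring of five atoms closes. The substituted carbon C6 ends up next to the carbon that carries the aryl group, and the methylene end is joined to oxygen. C2-N1 drops to a double bond, and C6-C8 drops to a single bond. C6 becomes a stereocentre with four different neighbours.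

Three things are open. How high is the barrier? Where on the path does the transition state lie? And is the change of the bonds spread over one stage or over several?

A word on conventions is needed for what comes next: barriers are counted from the complex of the two partners; unless something else is named they are given in electronic energy, in the gas phase, at B3LYP-D3(BJ)/def2-SVP. For the bonds, the bond orders are of Wiberg's kind, in the IAO basis.

The shape of the path comes before its details. According to the calculation, along the path the bonds change in one stage. The reacting atoms form a ring of five atoms at the transition state.

Now to the climb. What there is to look at is the pair of gaps between the two molecules, one from C2 to C6 and one from O3 to C8, along with the energy that goes with them. On the way to the top, at 26% of the stretch of the path in which the bonds change the electronic energy at B3LYP-D3(BJ)/def2-SVP in the gas phase is 19.7 kcal/mol above the complex of the two partners, with C2-C6 at 2.35 Å (bond order 0.19), O3-C8 at 2.28 Å (0.18).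

Where is the top itself? In the computed path the transition state lies at 36% of the stretch of the path in which the bonds change. By the same measure, judged by how far the bond changes have come, the transition state is early.

How high is it? The path's own summit amounts to a 21.0 kcal/mol barrier in electronic energy above the complex of the two partners at B3LYP-D3(BJ)/def2-SVP in the gas phase. An energy at a second level on the same geometry gives a 23.8 kcal/mol barrier in electronic energy above the complex of the two partners at ωB97M-V/def2-TZVP//B3LYP-D3(BJ)/def2-SVP in the gas phase.

How far along the stretch does each new bond reach the midpoint of its change? For the carbon-carbon bond, C2-C6 is half changed at 50% of the stretch of the path in which the bonds change. For the bond to oxygen, O3-C8 is half changed at 52% of that stretch.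

What remains is the product end. The things to look at there are the same two contacts, now as links of the new ring, and the energy against the starting complex: at 96% of the stretch of the path in which the bonds change the electronic energy at B3LYP-D3(BJ)/def2-SVP in the gas phase is 20.7 kcal/mol below the complex of the two partners, with C2-C6 at 1.62 Å (bond order 0.93), O3-C8 at 1.61 Å (0.86).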